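`[OH:7][CH2:2][CH2:4][C:6]#[CH:8]`

Question: what does replacing the hydrogen on C8 by a methyl group do to the barrier of this fragmentation, and what do the two transition states look like side by side?

Both reactants carry a hydroxyl group O7-H7 on the methylene carbon C2, which is bonded to a second methylene carbon C4, and C4 is bonded to the triple bond between C6 and C8. The hydrogen member is `C#CCCO`, the methyl member is `CC#CCCO`. The labelled reaction of the hydrogen member is `[OH:7][CH2:2][CH2:4][C:6]#[CH:8]>>[CH2:8]=[C:6]=[CH2:4].[O:7]=[CH2:2]`. Between reactant and product C8-H7 forms, while O7-H7 breaks and C2-C4 breaks. The reacting atoms form a ring of six atoms at the transition state. The group that varies stands on C8 itself, the carbon that receives H7.

The forecaster reasoned that the methyl group would point away from the incoming hydrogen and would get in its way very little. It reasoned that an alkyl group on a carbon changing from linear to trigonal should give some stabilisation to the developing allene. It thought that the methyl group would also polarise the triple bond to the benefit of hydrogen transfer to C8, which is probably mistaken, as a methyl group on C8 pushes π density towards C6, away from the carbon that receives the proton-like hydrogen. The forecaster argued that the methyl group should stabilise the reactant alkyne as well, so that the advantage would cancel in good part. The forecaster expected the methyl member to have the lower barrier, by a small gap.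

For what comes next, energies are given in electronic energy at ωB97X-D3/def2-TZVP in the gas phase, unless something else is named, and a barrier is counted from the reactant as the data set optimised it. The energies at ωB97X-D3/def2-TZVP are those of the data set of Grambow, Pattanaik and Green; the set checked for each saddle point that the motion of the imaginary mode fits the bonds that change and reports no path followed down from any of them; bond orders, charges and any energy named at B3LYP-D3(BJ)/def2-SVP are ours, on the data set's geometries. On which member has which barrier: the blind forecast that the methyl member would have the lower barrier does not hold: the barrier in electronic energy at ωB97X-D3/def2-TZVP in the gas phase (above the reactant as the data set optimised it) for the hydrogen member, 47.1 kcal/mol, is lower than that for the methyl member, 48.9 kcal/mol. Stated as a difference, the barrier in electronic energy at ωB97X-D3/def2-TZVP in the gas phase (above the reactant as the data set optimised it) of the methyl member lies 1.8 kcal/mol above that of the hydrogen member. The blind forecast of 1.5 kcal/mol for the gap by which the methyl member would lie below the other, both barriers taken in electronic energy at ωB97X-D3/def2-TZVP in the gas phase (above the reactant as the data set optimised it), came out 3.3 kcal/mol too large.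

Now the two saddle points. The methyl group stands on C8. The bond to ask about next is C8-H7: C8-H7 at the transition state of the hydrogen member, 1.28 Å, and that bond at the transition state of the methyl member, 1.26 Å, are about the same. Its counterpart at the oxygen is O7-H7, where O7-H7 at the transition state of the hydrogen member, 1.32 Å, and that bond at the transition state of the methyl member, 1.35 Å, are about the same. For the carbon-carbon bond that breaks, C2-C4 at the transition state of the hydrogen member, 2.03 Å, and C4-C2 at the transition state of the methyl member, 2.03 Å, are about the same.

On how far the bonds have changed, by bond order is meant the Wiberg bond order in the IAO basis, at B3LYP-D3(BJ)/def2-SVP on the data set's geometries. In the hydrogen member C2-C4 and C8-H7 are about equally far along at the transition state of the hydrogen member, and in the methyl member C8-H7 and C4-C2 are about equally far along at the transition state of the methyl member. Averaged over the three bonds, the mean share of their change in bond order that the three forming and breaking bonds have made at the transition state of the hydrogen member, 55%, and that at the transition state of the methyl member, 56%, are about the same. On how evenly the bonds change, the synchronicity at the transition state of the hydrogen member, 0.97, and that at the transition state of the methyl member, 0.96, are about the same. As to position, the transition state is central in both members.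

What remains is the product side, allene and formaldehyde optimised in one structure: the reaction energy in electronic energy at ωB97X-D3/def2-TZVP in the gas phase (between the two sides as the data set optimised them) for the methyl member, 19.1 kcal/mol, is higher than that for the hydrogen member, 15.2 kcal/mol.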